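Note to self on this step, as drawn: `c1cc(c(C(/[CH:5]=[CH:2]/c2cnccc2)=O)cc1)OC.[CH:3]1=[CH:9][CH:4]=[CH:1]C1.FC(F)(F)c1cc(cc(c1)C(F)(F)F)NC(NC1CCCCC1)=S>>c1c(c(C(=O)[C@@H:5]2[C@H:3]3C[C@@H:1]([C@H:2]2c2cnccc2)[CH:4]=[CH:9]3)ccc1)OC.FC(c1cc(cc(c1)NC(=S)NC1CCCCC1)C(F)(F)F)(F)F`.

The forecaster thought that the cyclopentadiene would add across the C5-C2 double bond of the substrate in one concerted but uneven event. The forecaster had the drawings, the changing bonds, the method and the questions, and no number. It thought the aryl cyclohexyl thiourea would stay unchanged and hold the carbonyl oxygen through its two acidic nitrogen-hydrogen groups. The forecaster reasoned that this binding should lower the acceptor orbital of the substrate and concentrate its largest coefficient on C2. It reasoned that C2 should therefore be the electrophilic end and that the diene terminus C1 should attack it first. The forecaster expected C2-C1 to be clearly more advanced at the saddle point. It expected C5-C3 to be well behind because C5 would gain developing enolate character next to the carbonyl. The forecaster judged that the pyridyl ring at C2 would help polarise the alkene and would not reverse this picture. On the barrier, the forecaster reasoned that a locked cisoid diene should be very reactive. It expected the disubstituted alkene to raise the barrier compared with a simple vinyl ketone because conjugation with the aryl groups would be partly given up. It thought that binding of the thiourea should lower the barrier.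

The reaction is a Diels-Alder reaction of an unsaturated carbonyl compound with a thiourea beside it.

Reading the drawn structures, C2-C1 and C5-C3 form. C5-C2, C1-C4 and C9-C3 drop to single bonds, and C4-C9 becomes double. The aryl cyclohexyl thiourea appears unchanged on both sides of the arrow.

How high is the step? Barriers are counted from the minimum at the start of the path, in gas-phase electronic energy; at the start of the path the molecules lie together as a single complex. The source of the structures and energies is OrbMol v2, which is a neural network potential. The potential was fitted to ωB97M-V with def2-TZVPD. A small network trained on like steps at the potential's target DFT level corrected both geometries and energies.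

The climb to the saddle point comes out as a barrier of 16.5 kcal/mol. The blind guess of 15.0 kcal/mol for the barrier proved 1.5 kcal/mol too low. On the product side stands a reaction energy that comes to -19.4 kcal/mol, between the two end minima, the products lying together as one complex. The barrier is counted from a single conformer and arrangement of the partners, and a lower one may exist.

Next, the bonds themselves. GFN2-xTB yielded the bond orders, of Wiberg's kind. In the substrate part, the transition state has a bond order of 1.39 for C5-C2 at the saddle point. In the cyclopentadiene ring, the same structure has a bond order of 1.41 for C1-C4, a bond order of 1.39 for C4-C9 and a bond order of 1.50 for C9-C3. The two new bonds show a bond order of 0.39 for C2-C1 and a bond order of 0.21 for C5-C3.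

For their lengths, the product gives the reference, with a C2-C1 separation of 1.57 Å at the product end and C5-C3 measuring 1.57 Å at the path's product end. Turning to the saddle point, the optimised structure has C2-C1 of length 2.07 Å in the transition structure. The guess of 2.08 Å for C2-C1 lay 0.01 Å too long. For the other new bond, the same structure has C5-C3 measuring 2.39 Å in the transition state. The forecast of 2.60 Å for C5-C3 came out 0.21 Å too long. A hydrogen bond that is not drawn joins a hydrogen on nitrogen of the aryl cyclohexyl thiourea to a carbonyl oxygen at all three points. The carbonyl group on the alkene lies under the diene (endo), and the other approach is not told here.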